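In the reaction `CC(=O)/[CH:5]=[CH:9]/COC/[CH:6]=[CH:8]/[CH:2]=[CH2:3]>>CC(=O)[C@@H:5]1[CH2:3][CH:2]=[CH:8][C@@H:6]2COC[C@H:9]21`, the open chain on the left has C5 bearing an acetyl group, whose carbonyl carbon is bonded directly to C5, while C9, at the other end of the same double bond, bears a methylene group that is linked through an ether oxygen and another methylene group to C6.

As drawn, from left to right, this step is an intramolecular Diels-Alder reaction.

The open chain holds two unsaturated parts, joined by that three-atom tether. One part is the C5-C9 double bond, which stands one single bond away from the carbon-oxygen double bond of the acetyl group. The other part is a diene of four carbons in the order C6, C8, C2, C3, with double bonds C6-C8 and C2-C3 on either side of the single bond C2-C8. C3 is a terminal methylene carbon and bears no substituent. C2 and C8 lie inside the diene and carry one hydrogen each. C6, the other diene end, carries one hydrogen and the tether. C5 and C9 also carry one hydrogen each.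

Two bonds form. C3-C5 joins the methylene end of the diene to the carbon that bears the acetyl group, and C6-C9 joins the two carbons that bear the tether. C2-C8 rises to a double bond. C3-C2 drops to a single bond, C8-C6 drops to a single bond, and C5-C9 drops to a single bond. The bonds within the acetyl group and within the tether stay as drawn. The transition state has the shape trans, with the acetyl carbonyl group s-cis to the C5-C9 double bond.

The product `CC(=O)[C@@H:5]1[CH2:3][CH:2]=[CH:8][C@@H:6]2COC[C@H:9]21` contains a six-membered carbocycle made of C5, C3, C2, C8, C6 and C9, and its one carbon-carbon double bond lies at C2-C8. The tether, with C6 and C9, makes up a five-membered ring that contains the ether oxygen, and the two rings share the C6-C9 bond. The acetyl group remains on C5, which is now bonded to the ring methylene carbon C3 and to the ring-fusion carbon C9. C5, C6 and C9 are drawn as stereocentres.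

At B3LYP-D3(BJ)/def2-SVP in the gas phase: electronic energies, counted from the minimum at the reactant end of the path; a bond's progress is the share made of its change in Wiberg bond order between the path's two ends. The step has a barrier of 13.5 kcal/mol and a reaction energy of -33.9 kcal/mol. At the saddle point C3-C5 measures 2.46 Å (bond order 0.28) and C6-C9 measures 2.04 Å (bond order 0.44). At the saddle point the two forming bonds have come 37% of their way on the mean; its class, 166 steps computed alike, has a median of 35%, with eight of ten from 33% to 38%: this step lies at the upper edge of that span. Of these steps the half with a reaction energy of -36.3 kcal/mol or under has its saddle points at a median of 34%, the other half at 37%: in this class the bonds have come less far at the saddle points of the more downhill steps; this step is of the less downhill half. Three classes computed alike, in the order of their median reaction energies, each with that median and with the median of how far the bonds have come at its saddle points: this step's own class, 166 steps: -36.3 kcal/mol, 35%; 165 steps of the kind a hetero-Diels-Alder reaction of a heterodiene with an alkene: -29.0 kcal/mol, 35%; 45 steps of the kind a loss of dihydrogen from a cyclohexa-1,4-diene to an arene: -3.4 kcal/mol, 47%.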